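The drawn structures come before anything else: `C[c:7]1[n:5][n:8][c:2](-c2ccc(C(=O)NCCCCCCS)cc2)[n:4][n:3]1.C1C[CH:10]=[CH:11]1>>C[C@@:7]12[N:5]=[N:8][C@@:2](c3ccc(C(=O)NCCCCCCS)cc3)([N:4]=[N:3]1)[C@H:11]1CC[C@@H:10]21`. The left-hand molecule, the substrate, holds a six-membered ring of four nitrogens and two carbons. Its ring atoms run C2, N4, N3, C7, N5, N8. C7 bears a methyl group. C2 bears a benzene ring, and that ring carries an amide with a six-carbon chain ending in a thiol. The right-hand molecule, the cyclobutene, is a four-membered ring. Its double bond joins C10 and C11. On the right of the arrow, C2-C11 and C7-C10 are new bonds, and C11-C10 becomes single. N5-N8 and N4-N3 are drawn there as double bonds.

As drawn, the step is a cycloaddition of an alkene to a tetrazine, as far as the bicycle that still holds nitrogen.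

What has to be known about this step? How high its barrier is, and how long the two forming bonds are at the transition state. What can be reasoned from the drawing?

The forecaster was shown the drawings, the bonds that change, the method and the questions, and no number. The forecaster reasoned that the ring of the substrate would act as a diene through C2 and C7. The forecaster expected a low-lying empty orbital on that ring. The forecaster thought the alkene carbons of the cyclobutene would pyramidalize. The forecaster judged that cyclobutene should add better than a simple alkene without a small ring. The forecaster reasoned that this barrier would omit the entropy penalty and would gain from dispersion attraction between the partners.

For the two lengths, the forecaster expected the two ends of the diene to differ. The forecaster reasoned that pyramidalizing C2 would cost conjugation with its aryl ring and would bring more contact with the incoming alkene. The forecaster expected little hindrance at C7 from the small methyl group. The forecaster thought the aryl ring could stabilize charge building up at a nearly planar C2. The forecaster concluded that C7-C10 should be somewhat shorter than C2-C11.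

What, then, has to be settled before any energy can be trusted? The measure is gas-phase electronic energy, from the separate molecules. The origin of the energies and structures is OrbMol v2 (a neural network potential). The potential was built to copy ωB97M-V/def2-TZVPD. A small network taught on related steps at the potential's target DFT level corrected geometries and energies alike.

How high is the step? The calculation arrives at a barrier that comes to 8.4 kcal/mol. The blind forecast of 11.0 kcal/mol for the barrier lies 2.6 kcal/mol over the calculated value. The barrier rests on a single initial conformer.

And what separates the two sides of the arrow in energy? The step as drawn carries a -29.7 kcal/mol reaction energy, between the separated, relaxed molecules of both sides.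

What do the bonds look like at the saddle point? Bond orders (Wiberg) and charges were computed with GFN2-xTB. In the cyclobutene the computation returns a C11-C10 bond order of 1.52 at the saddle. The two forming bonds come to a C2-C11 bond order of 0.28 and a C7-C10 bond order of 0.31. Around C2 the substrate ring has an N8-C2 bond order of 1.22 and a C2-N4 bond order of 1.24. Around C7 it has a C7-N5 bond order of 1.22 and a C7-N3 bond order of 1.23. Between the nitrogens stand an N5-N8 bond order of 1.55 and an N4-N3 bond order of 1.53.

Has charge moved between the two molecules? The cyclobutene has given up electron density at the transition state, and the substrate has taken up electron density at the transition state.

The remaining question is one of distance, and it needs a scale. For that scale, the computation shows C2-C11 measuring 1.55 Å in the path's last minimum and C7-C10 measuring 1.54 Å at the end of the path. What of the saddle point itself? The computed structure shows a C2-C11 separation of 2.18 Å at the transition state. The forecast of 2.28 Å for C2-C11 is 0.10 Å longer than the calculated value. Its partner comes out with C7-C10 at 2.12 Å in the transition state. The forecast of 2.20 Å for C7-C10 is 0.08 Å longer than the calculated value.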